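`Fc1cc(F)cc(C[C:3]#[CH:8])c1.Cl[B:1](Cl)[Cl:2]`

The alkyne has a terminal carbon, C8, that carries one hydrogen. Its neighbour C3 carries a methylene group, and that group links the triple bond to a benzene ring with two fluorine atoms, each meta to the methylene group. The second molecule is a boron atom, B1, with three chlorine atoms on it, one of which is labelled Cl2. The step as drawn is `Fc1cc(F)cc(C[C:3]#[CH:8])c1.Cl[B:1](Cl)[Cl:2]>>Fc1cc(F)cc(C/[C:3](=[CH:8]/[B:1](Cl)Cl)[Cl:2])c1`. As drawn, from left to right, this step is a haloboration of an alkyne, boron and the halogen adding to one side over four centres.

Reading the two sides against each other, three drawn bonds change: C8-B1 forms, C3-Cl2 forms and B1-Cl2 breaks. Cl2 thus passes from boron to carbon, while B1 keeps its other two chlorine atoms. C8 keeps its hydrogen and C3 keeps its methylene group. C8-C3 is drawn triple on the left and double on the right. The benzene ring and its fluorine atoms take no part in these changes.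

The saddle point and the minima on both sides were optimised at B3LYP-D3(BJ)/def2-SVP in the gas phase, and every other level is a single point on those structures. How high does this saddle point stand above the separated molecules, and how far do the numbers differ from level to level? What follows is electronic energy at B3LYP-D3(BJ)/def2-SVP in the gas phase, with each barrier counted from the separated molecules, wherever nothing else is named. For the saddle point as optimised, the calculation finds an 8.2 kcal/mol barrier at B3LYP-D3(BJ)/def2-SVP in the gas phase, in electronic energy, above the separated molecules. The first single point yields a 15.5 kcal/mol barrier at B3LYP/6-31G(d)//B3LYP-D3(BJ)/def2-SVP in the gas phase, in electronic energy, above the separated molecules. The second brings a 12.3 kcal/mol barrier at B3LYP-D3(BJ)/def2-TZVP//B3LYP-D3(BJ)/def2-SVP in the gas phase, in electronic energy, above the separated molecules. Two further single points remain, one with a 16.3 kcal/mol barrier at M06-2X/def2-TZVP//B3LYP-D3(BJ)/def2-SVP in the gas phase, in electronic energy, above the separated molecules and the other with a 13.1 kcal/mol barrier at ωB97M-V/def2-TZVP//B3LYP-D3(BJ)/def2-SVP in the gas phase, in electronic energy, above the separated molecules.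

How far apart do the two ends of the step lie? For the optimised structures, the answer is a -23.8 kcal/mol reaction energy at B3LYP-D3(BJ)/def2-SVP in the gas phase, in electronic energy, between the separate, relaxed molecules of the two sides. The first two single points supply a -19.1 kcal/mol reaction energy at B3LYP/6-31G(d)//B3LYP-D3(BJ)/def2-SVP in the gas phase, in electronic energy, between the separate, relaxed molecules of the two sides and a -20.9 kcal/mol reaction energy at B3LYP-D3(BJ)/def2-TZVP//B3LYP-D3(BJ)/def2-SVP in the gas phase, in electronic energy, between the separate, relaxed molecules of the two sides. The remaining two supply a -18.3 kcal/mol reaction energy at M06-2X/def2-TZVP//B3LYP-D3(BJ)/def2-SVP in the gas phase, in electronic energy, between the separate, relaxed molecules of the two sides and a -19.8 kcal/mol reaction energy at ωB97M-V/def2-TZVP//B3LYP-D3(BJ)/def2-SVP in the gas phase, in electronic energy, between the separate, relaxed molecules of the two sides.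

What separates each barrier from the one at the optimising level? Taking the single points in the same sequence, going from B3LYP-D3(BJ)/def2-SVP to B3LYP/6-31G(d)//B3LYP-D3(BJ)/def2-SVP, in electronic energy in the gas phase, raises the barrier, counted from the separated molecules, by 7.3 kcal/mol. Next, going from B3LYP-D3(BJ)/def2-SVP to B3LYP-D3(BJ)/def2-TZVP//B3LYP-D3(BJ)/def2-SVP, in electronic energy in the gas phase, raises the barrier, counted from the separated molecules, by 4.1 kcal/mol. Then, going from B3LYP-D3(BJ)/def2-SVP to M06-2X/def2-TZVP//B3LYP-D3(BJ)/def2-SVP, in electronic energy in the gas phase, raises the barrier, counted from the separated molecules, by 8.1 kcal/mol. Finally, going from B3LYP-D3(BJ)/def2-SVP to ωB97M-V/def2-TZVP//B3LYP-D3(BJ)/def2-SVP, in electronic energy in the gas phase, raises the barrier, counted from the separated molecules, by 4.9 kcal/mol.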